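`C/[CH:1]=[CH:9]/[CH:3]=[CH:6]/Cl.CC(=O)OC[CH:7]=[O:4]>>CC(=O)OC[C@H:7]1[C@H:6](Cl)[CH:3]=[CH:9][C@H:1](C)[O:4]1`

`C/[CH:1]=[CH:9]/[CH:3]=[CH:6]/Cl.FC(F)[CH:7]=[O:4]>>C[C@@H:1]1[CH:9]=[CH:3][C@H:6](Cl)[C@@H:7](C(F)F)[O:4]1`

One class holds both reactions shown: taken from left to right as drawn, either one is a hetero-Diels-Alder reaction of a diene with a heterodienophile.

The acetoxymethyl member and the difluoromethyl member differ at one spot: the group on C7, the aldehyde carbon. On the left-hand side each member has two separate molecules: a diene, the chain C1, C9, C3, C6 with a methyl group on C1 and a chlorine on C6, and an aldehyde, with C7 double-bonded to O4. The diene is the same in both. On the right-hand side each member has one molecule, a ring of six atoms running C7, C6, C3, C9, C1, O4. The right-hand side has two bonds that the left-hand side lacks: C6-C7 forms and C1-O4 forms. Three double bonds are gone: C6-C3 drops to a single bond, C9-C1 drops to a single bond, C7-O4 drops to a single bond. In the ring, C3-C9 rises to a double bond. The changed group sits directly on C7, an atom whose bonds change: on the left on the aldehyde carbon, on the right on the ring carbon between C6 and O4. In the acetoxymethyl member it is a methylene carrying the ester oxygen; in the difluoromethyl member it is a carbon carrying two fluorines. That oxygen and those fluorines stand one carbon away from C7.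

Lower means more negative or less positive, and a lower member is named only where the two differ by more than 1.0 kcal/mol; structures are not part of the comparison: reactants and products are those optimised at B3LYP-D3(BJ)/def2-SVP for both levels; right-hand side less left-hand side, taken between the separate, relaxed molecules of the two sides: that is either member's reaction energy; only the level changes; the reaction energies stay electronic and in the gas phase.

At B3LYP-D3(BJ)/def2-SVP, -28.5 kcal/mol is computed as the reaction energy of the acetoxymethyl member, -32.3 kcal/mol as that of the difluoromethyl member, so that the difluoromethyl member lies 3.8 kcal/mol lower.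

At ωB97M-V/def2-TZVP the acetoxymethyl member shows a reaction energy of -28.6 kcal/mol, the difluoromethyl member one of -32.3 kcal/mol; the two differ by 3.7 kcal/mol, with the difluoromethyl member the lower.

The difference, the difluoromethyl member's reaction energy less the acetoxymethyl member's, is itself a reaction energy: that of a formal exchange, the difluoromethyl member's reaction run forwards and the acetoxymethyl member's run backwards.

As the level changes, the acetoxymethyl member's reaction energy shifts by -0.1 kcal/mol, the difluoromethyl member's by 0.0 kcal/mol; the difference reads -3.8 kcal/mol at B3LYP-D3(BJ)/def2-SVP and -3.7 kcal/mol at ωB97M-V/def2-TZVP and so changes by 0.1 kcal/mol.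

Within the class (1,499 counted pairs from 1,358 reactions), this change of level shifts a reaction energy by 1.3 kcal/mol and the difference within a pair by 0.5 kcal/mol, median sizes; in eight pairs out of ten the difference changes by at most 1.3 kcal/mol; a lower member is named at B3LYP-D3(BJ)/def2-SVP in 1,075 pairs; at ωB97M-V/def2-TZVP that member stays lower in 960, gives way in 2, and the call is too close in 113; this pair was itself counted for the class.

For a pair of the class that was not counted, estimate the difference at ωB97M-V/def2-TZVP by the one at B3LYP-D3(BJ)/def2-SVP; eight times out of ten the two lie within 1.3 kcal/mol; the ranking is kept in 960 of 1,075 ranked pairs; a difference changes by 0.5 kcal/mol in the median, a reaction energy on its own shifts by 1.3 kcal/mol: at least twice as much; the 1.3 kcal/mol reflects how the differences scatter, not how accurate either level is.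

This pair's own difference changes by 0.1 kcal/mol between the two settings, within the rule's 1.3 kcal/mol; the difluoromethyl member stays the lower member, at B3LYP-D3(BJ)/def2-SVP and at ωB97M-V/def2-TZVP.

How often such an estimate holds was counted on some computed cases of the class; for further cases it may hold less often.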